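`C[CH2:7][CH2:5][O:4]C=O>>O=C[O+:4]=[CH-:5].C[CH3:7]`: this is the first reaction. `O=[N:3][NH:9]C[C:11](=O)[NH2:6]>>O=[C:11]1C[NH:9]1.O=[N:3][NH2:6]`: this is the second reaction. When the barrier of each is carried from electronic energy all the way to free energy, do the two barriers keep their order, and do they keep their distance from each other?

Before any energy is asked for, it has to be clear what is being compared. What is the starting molecule of the first reaction? It is `C[CH2:7][CH2:5][O:4]C=O`, propyl formate: a chain of three carbons bonded to the ester oxygen of a formate group. O4 is that ester oxygen. C5 is the methylene carbon bonded to it, H5 is one of the hydrogens on C5, and C7 is the neighbouring methylene carbon, which carries the terminal methyl group. Which bonds have to go? C7-C5 breaks, and that cuts the chain between its oxygen-bearing carbon and the ethyl remainder. C5-H5 breaks too. What is made in return? C7-H5 forms, which hands the hydrogen to the departing ethyl group and completes ethane, `C[CH3:7]`. One bond is still to be named: C5-O4 rises to a double bond in the drawing of the other product, `O=C[O+:4]=[CH-:5]`. That fragment keeps the formyl group on O4 and is drawn with a positive formal charge on O4 and a negative one on C5, which is left with a single hydrogen. What does the saddle point look like in outline? C7, C5 and H5 form a ring of three atoms, and O4, with its changing bond to C5, stands outside that ring.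

Now the second reaction. What is `O=[N:3][NH:9]C[C:11](=O)[NH2:6]`? An open chain again, with a primary amide at one end and a nitroso group at the other. C11 is the amide carbonyl carbon and N6 its amino nitrogen. A methylene group links C11 to N9, an amine nitrogen with one hydrogen, and N9 bears the nitroso group, whose nitrogen is N3. Which bonds go? C11-N6 breaks, taking the amino group off the carbonyl carbon, and N9-N3 breaks, taking the nitroso group off the amine nitrogen. Which bonds come? N9-C11 forms and N6-N3 forms. The two departing groups are joined to each other in `O=[N:3][NH2:6]`, an amino group on a nitroso nitrogen. What stays is `O=[C:11]1C[NH:9]1`. It is a ring of three atoms, a carbonyl carbon, a methylene carbon and a nitrogen: a cyclic amide that was absent at the start. At the saddle point the reacting atoms N9, C11, N6 and N3 form a ring of four atoms.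

Where are the two alike, read off the drawings alone? Each starts from one open-chain molecule with a carbonyl group, and each ends in two fragments. Where do they part? The first reaction breaks two bonds and makes one; the second breaks two and makes two. The first reaction's products are both open chains, one of them drawn with formal charges; the second reaction's products carry no formal charge, and one of them is a ring. The first molecule is built of carbon, hydrogen and oxygen; the second holds three nitrogen atoms besides. The rings of reacting atoms differ in size, and the drawings show other differences too. What has to be known about hydrogen and about the count of molecules? Stated for both at once, one or more of the bonds that form or break in the first reaction end at a hydrogen atom, in the second reaction none does; both start from one molecule and end as more than one.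

Which energies, from which method, counted from where? The level is ωB97M-V/def2-TZVP on geometries from B3LYP-D3(BJ)/def2-SVP in the gas phase throughout; each barrier is counted from the minimum at the reactant end of the path. And what supplies the terms beyond the electronic energy? Temperature 298.15 K; zero-point and thermal terms from the frequencies at B3LYP-D3(BJ)/def2-SVP. From electronic energy to free energy, the first reaction's barrier in kcal/mol reads 94.8, 89.5 (zero-point energy added), 89.9 (enthalpy), 88.7 (free energy, harmonic, 1 atm), 88.9 (free energy, low modes after Grimme, 1 M). From electronic energy to free energy, the second reaction's barrier in kcal/mol reads 89.8, 86.7 (zero-point energy added), 86.4 (enthalpy), 87.3 (free energy, harmonic, 1 atm), 87.0 (free energy, low modes after Grimme, 1 M).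

What does the step to zero-point energy do in each? In the calculation, zero-point energy shifts the first reaction's barrier by -5.3 kcal/mol and the second reaction's by -3.1 kcal/mol; 2.2 kcal/mol lies between the two steps, and the lower one is the first reaction's. And the step from enthalpy to free energy? Computed for both, going from enthalpy to free energy (harmonic, 1 atm) moves the second reaction's barrier by +0.9 kcal/mol and the first reaction's by -1.2 kcal/mol: the second reaction's step is the higher by 2.1 kcal/mol. Is either zero-point step unusual among reactions of its own kind? Among the 2,905 computed reactions from one molecule with a hydrogen among the atoms whose bonds form or break the zero-point step has a median of -3.7 kcal/mol and its first and last tenth at -5.5 kcal/mol and -2.6 kcal/mol: the first reaction's, -5.3 kcal/mol, lies between these two tenths. Next to it, the second reaction's zero-point step, -3.1 kcal/mol, lies between the first and the last tenth of the 4,114 computed reactions from one molecule with no hydrogen among the atoms whose bonds form or break: median -1.8 kcal/mol, first and last tenth -3.3 kcal/mol and -0.8 kcal/mol. Does the change of standard state touch either barrier? From 1 atm to 1 M neither free-energy barrier moves: in each reaction one species becomes one saddle point. What, then, of order and distance? At the two ends of the walk, the first reaction's barrier is the higher in both: by 5.0 kcal/mol in electronic energy and by 1.9 kcal/mol in free energy (low modes after Grimme, 1 M), a gap narrower by 3.1 kcal/mol. Is the direction of the zero-point difference seen in other such pairs? Across the computed pairs, the zero-point step is the lower where a hydrogen is among the atoms whose bonds form or break, as in 82 of 100 pairs of this kind.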